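Take the reaction `CC[C@H]1[C@H](C=O)[C@@H:5]2[CH:3]=[N:4][C@@:8]1(C)[N:7]=[N:9]2>>CC[C@H]1[C@H](C=O)[CH:5]=[CH:3][N:4]=[C:8]1C.[N:9]#[N:7]` and start with the bonds that have to be made and broken. C8-N7 breaks and N9-C5 breaks, and those two are the only bonds lost. What is made? No new link appears between two atoms that were apart, so what you meet next are changes of order along links that already exist. C8-N4 rises to a double bond. C5-C3 rises to a double bond. C3-N4 drops to a single bond. N7-N9 rises to a triple bond, and that pair of nitrogens leaves as `N#N`.

Where do these atoms sit in the reactant as drawn? Look at `CC[C@H]1[C@H](C=O)[C@@H:5]2[CH:3]=[N:4][C@@:8]1(C)[N:7]=[N:9]2`: it is a bicyclic cage with C5 and C8 as its bridgeheads, and three bridges of two atoms each run between them. One bridge is C3 and N4, joined by a double bond. A second is N7 and N9, also joined by a double bond. The third bridge holds two unlabelled carbons: the one next to C5 bears the formyl group, and the one next to C8 bears the ethyl group. C8 also carries a methyl group, while C5 and C3 each carry a hydrogen.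

What remains once the two nitrogens have gone? Count the ring of `CC[C@@H]1[C:8](C)=[N:4][CH:3]=[CH:5][C@H]1C=O`: C5, C3, N4, C8 and the two carbons of the third bridge make six atoms. As drawn, C5-C3 and C8-N4 are its double bonds, with C3-N4 between them as a single bond. The carbons bearing the formyl and ethyl groups are bystanders, since none of the listed bonds touches them.

How high is the barrier to losing that pair of nitrogens?

No structure was relaxed in a solvent: each number there rests on single points at the gas-phase geometries and is set against the gas phase; energies are electronic, at B3LYP-D3(BJ)/def2-SVP, the barrier counted from the minimum at the reactant end of the path; 0.5 kcal/mol or less counts as about the same.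

The calculation finds a barrier of 6.5 kcal/mol in the gas phase.

With the conductor-like model, acetonitrile raises the barrier by 1.9 kcal/mol; toluene raises it by 1.1 kcal/mol.

With SMD, acetonitrile raises the barrier by 2.4 kcal/mol; toluene raises it by 1.1 kcal/mol.

For each solvent the two continuum models, the conductor-like one and SMD, give barriers within 0.5 kcal/mol of each other.

By charge is meant the IAO charge.

As drawn, the labelled atoms are the bridgehead carbons C5 and C8, the ring carbon C3, the ring nitrogen N4 and the bridge nitrogens N7 and N9; at them C8-N7 and N9-C5 break, C8-N4 and C5-C3 rise to double bonds, N7-N9 rises to a triple bond, and C3-N4 drops to a single bond.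

The labelled atoms bear about as much charge, whatever its sign, at the transition state as at the reactant end of the path.

Take 100 steps computed alike whose labelled atoms bear about as much charge, signs aside, at the transition state: acetonitrile in the conductor-like model lowers the barrier in 51 of them, leaves it about the same in 33 and raises it in 16; this step is among the 16 with the higher barrier; in SMD acetonitrile raises this step's barrier.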